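`C[CH2:3][N:7]=[O:6].N/[N:8]=[CH:9]\N`

What happens when an ethyl nitroso compound meets this partner with its two amino groups, and what margin do I keep on the barrier of a further step like it?

Start with the drawing: an ethyl group sits on the nitroso nitrogen N7, and an amino group sits on each end of the partner's double bond, C9-N8, in `C[CH2:3][N:7]=[O:6].N/[N:8]=[CH:9]\N>>C[CH2:3][C@H:9](N)[N:8](N)[N:7]=[O:6]`.

What changes in this step is this: a carbon-carbon bond forms, a nitrogen-nitrogen bond forms, a carbon-nitrogen bond breaks and a carbon-nitrogen double bond becomes a single bond; the class of this step holds steps that start from two molecules, taken from a public data set and computed anew, that share one pattern of such changes with it.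

The sorting looks at the changing bonds and at which of them share an atom, at nothing beyond in the molecules; the members hold up to 10 non-hydrogen atoms.

Now take the atoms one molecule at a time. N7 holds O6 by a double bond and holds the ethyl group through C3, the methylene carbon, which also bears the methyl group. In the partner, C9 carries one hydrogen beside its amino group. C3-N7 breaks, and C3-C9 forms. N7 then binds the other end of the partner's double bond: N7-N8 forms, and C9-N8 drops to a single bond. At the saddle point C3, C9, N8 and N7 form a four-membered ring, and O6 lies outside it. In the product C9 is a saturated carbon bearing the ethyl group, a hydrogen, an amino group and N8, and N8 bears an amino group and the nitroso group.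

B3LYP-D3(BJ)/def2-SVP, gas phase, for energies, geometries and harmonic frequencies alike; in this class two molecules meet at the saddle point, and both barriers count from the separated molecules.

A barrier with zero-point energy is the electronic barrier plus the change in the energy that vibrations retain at absolute zero.

In electronic energy the barrier is 43.5 kcal/mol, with zero-point energy 43.7 kcal/mol: this step's correction comes to +0.2 kcal/mol.

44 steps of the class are counted: their median correction is +0.7 kcal/mol, and four of five run from 0.0 kcal/mol to +1.3 kcal/mol; this step's correction lies inside that range.

Adding 0.7 kcal/mol to the electronic barrier of each of these steps gave the one with zero-point energy to within 0.7 kcal/mol in at least four cases in five: the margin to keep.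

Applied here the rule yields 44.2 kcal/mol, the calculation 43.7 kcal/mol; that leaves 0.5 kcal/mol, which is inside the margin. On the same geometries the more reliable ωB97M-V/def2-TZVP gives this step an electronic barrier of 56.6 kcal/mol.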